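The forecaster could see the structures, the bonds that change, the level and the medium. It could see no number of the calculation, and so every energy and length had to come from the drawing alone.

The step as drawn runs `C/[C:7](c1ccc([N+](=O)[O-])cc1)=[S+:4]\[O-:1].FC(F)(F)[C:3]#[CH:6]>>C[C@@:7]1(c2ccc([N+](=O)[O-])cc2)[S:4][O:1][CH:6]=[C:3]1C(F)(F)F`.

The step drawn here, read from left to right, is a 1,3-dipolar cycloaddition of a sulfine (a thiocarbonyl oxide) to an alkyne.

Partner A is `C/[C:7](=[S+:4]\[O-:1])c1ccc([N+](=O)[O-])cc1`, which bears O1, S4 and C7, and partner B is `[CH:6]#[C:3]C(F)(F)F`, which bears C3 and C6.

Which atoms are involved? In partner A, C7 carries a methyl group and a para-nitrophenyl ring and stands double-bonded to S4, which bears O1. In partner B, C3 carries the trifluoromethyl group and C6 carries the terminal hydrogen. Two bonds form, C7-C3 and O1-C6, and a five-membered ring of C7, S4, O1, C6 and C3 closes. C7-S4 drops to a single bond. C3-C6, triple as drawn, stands as a double bond in the product.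

What should the barrier be? The forecaster reasoned that the para-nitrophenyl group would lower the nucleophilicity of the sulfine. It reasoned that the trifluoromethyl group would leave the alkyne electron-poor as well. It concluded that the two partners were a mismatched pairing, and it expected the barrier to reflect that.

How long should the two new bonds be at the transition state? The forecaster reasoned that C7-C3 would join two substituted carbons. It thought C6 the more electrophilic end of the alkyne. It expected O1-C6 to be the shorter bond and C7-C3 to be the longer one.

What should the transition state look like? The forecaster judged that the ring should already be recognizable with much of the reactants' character kept. It concluded that the transition state would sit at a central position.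

Now to the path itself. The path runs in one stage, and its saddle point has a single imaginary frequency of 421i cm-1.

How high is that saddle point? The level is ωB97M-V/def2-TZVP//B3LYP-D3(BJ)/def2-SVP in the gas phase and the energies are given in electronic energy, unless something else is named; a barrier is counted from the separated molecules. With the saddle point and the minima on both sides kept as optimised at B3LYP-D3(BJ)/def2-SVP, the barrier in electronic energy above the separated molecules in the gas phase comes to 7.3 kcal/mol at B3LYP-D3(BJ)/def2-SVP, 10.6 kcal/mol at M06-2X/6-31G(d), 7.3 kcal/mol at PBE0-D3(BJ)/def2-SVP, 21.4 kcal/mol at ωB97X-D/def2-TZVP and 17.7 kcal/mol at ωB97M-V/def2-TZVP. The blind forecast of 19.0 kcal/mol for the barrier in electronic energy above the separated molecules at ωB97M-V/def2-TZVP//B3LYP-D3(BJ)/def2-SVP in the gas phase came out 1.3 kcal/mol too high, which counts as a hit.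

What does the climb cost each molecule? As for reshaping the two of them, the electronic distortion energy of partner A at B3LYP-D3(BJ)/def2-SVP in the gas phase, 12.1 kcal/mol, and that of partner B, 11.5 kcal/mol, are about the same. Once reshaped, they meet with an electronic interaction energy of -16.2 kcal/mol between the two distorted partners at the transition state at B3LYP-D3(BJ)/def2-SVP in the gas phase. Across the whole step the calculation has a -54.8 kcal/mol reaction energy in electronic energy between the separate, relaxed molecules of the two sides at ωB97M-V/def2-TZVP//B3LYP-D3(BJ)/def2-SVP in the gas phase.

Next come the two new bonds at the saddle point. The optimised structure has C7-C3 measuring 2.38 Å at the transition state. The forecast of 2.38 Å for C7-C3 came out exactly right, which counts as a hit. At the oxygen end it has O1-C6 measuring 2.00 Å. The forecast of 2.05 Å for O1-C6 came out 0.05 Å too long, which counts as a hit. The closed ring then has C7-C3 measuring 1.53 Å at the product end of the path and O1-C6 measuring 1.34 Å.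

How far have the bonds come? By bond order is meant the Wiberg bond order in the IAO basis, by charge the IAO charge, at B3LYP-D3(BJ)/def2-SVP. The saddle point carries C7-C3 with a bond order of 0.25 at the transition state and O1-C6 with a bond order of 0.37. The bonds inside the partners show C7-S4 with a bond order of 1.29, C3-C6 with a bond order of 2.45 and S4-O1 with a bond order of 1.13. C7-C3 stands at 26% of its change in bond order, and O1-C6 stands at 32% of its change in bond order. The two forming bonds have made 29% of their change in bond order on average, with a synchronicity of 0.90 at the transition state. The blind forecast that the transition state would be central does not hold: the transition state is early.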